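Start with what sits around the reacting atoms in `CC(C)(C)[C@H:8]([CH:4]=[CH2:9])[N+:3](C)(C)[O-:2]>>CC(C)(C)/[CH:8]=[CH:4]/[CH2:9][O:2][N:3](C)C`. As drawn, from left to right, this step is a [2,3]-Meisenheimer rearrangement of an allylic amine oxide. In the reactant, C8 is a stereocentre carrying four different groups: a tert-butyl group, a hydrogen, the vinyl group made up of C4 and C9, and the positively charged nitrogen N3. That nitrogen also carries two methyl groups and O2, which bears the negative charge. C9 is the open end of the vinyl group, a methylene end with two hydrogens. C9-O2 forms between this end and the oxygen, and C8-N3 breaks. Along the carbon chain, C9-C4 drops to a single bond and C4-C8 rises to a double bond. The product is a neutral molecule with no formal charges, and O2 stands between N3 and C9. Its chain runs from the tert-butyl group through C8, C4 and C9 to O2, with the double bond C4-C8 drawn trans. C8 now holds one hydrogen and is no longer a stereocentre.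

Every structure stays as optimised in the gas phase; a solvent model changes the energy alone; the level is B3LYP-D3(BJ)/def2-SVP throughout, and the kind of energy is electronic; every barrier is taken from the reactant at its lowest located minimum. From the gas phase to a conductor-like polarizable continuum model of acetonitrile this step's barrier goes from 9.6 kcal/mol to 10.9 kcal/mol, and the shift is +1.3 kcal/mol. In the class as counted, 45 steps, the median shift of the barrier is +4.3 kcal/mol; eight of ten lie between +2.0 kcal/mol and +5.6 kcal/mol; this step, itself counted, lies below that span. With a further step of the class in view, add 4.3 kcal/mol to its barrier in the gas phase to estimate the one in the conductor-like model of acetonitrile, plus or minus 2.3 kcal/mol, the span's greatest distance from the median; what the margin covers is the shift's spread among the counted steps, not a model's error; at 2.3 kcal/mol the margin is over half of the median's 4.3 kcal/mol: the rule says which way the barrier shifts rather than how far. This step's barrier by the rule is 9.6 kcal/mol plus 4.3 kcal/mol, which is 13.9 kcal/mol; the calculation in the conductor-like model of acetonitrile gives 10.9 kcal/mol; the gap, 3.0 kcal/mol, lies outside the margin; with nothing added the gap would be 1.3 kcal/mol: on this step the rule does worse than leaving the barrier as it is.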